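`CC[C:3](=[O:6])/[CH:8]=[C:2](/C)[O:1][C:5](=O)c1ccccc1F>>CC/[C:3]([O:6][C:5](=O)c1ccccc1F)=[CH:8]/[C:2](C)=[O:1]`

`CC[C:3](=[O:6])/[CH:8]=[C:2](/C)[O:1][C:5](=O)c1ccc(Cl)cc1>>CC/[C:3]([O:6][C:5](=O)c1ccc(Cl)cc1)=[CH:8]/[C:2](C)=[O:1]`

Each of the two reactions drawn here, read from left to right, is a 1,5-shift of an acyl group between the two oxygens of an enol ester of a 1,3-dicarbonyl compound.

One change separates the two structures: the 2-fluorophenyl member has a 2-fluorophenyl group on C5 where the 4-chlorophenyl member has a 4-chlorophenyl group. C5 gains one bond and loses another in the shift, so the ring stands directly on a reacting atom. The halogens sit further off: the fluorine on the ring carbon next to the one attached to C5, the chlorine on the ring carbon opposite that one. Everything else in the drawing is common to both reactants.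

Reading a reactant along its chain: C3 is a ketone carbon, carrying an ethyl group and double-bonded to O6. C3 is joined to C8, which carries one hydrogen, and C8 is double-bonded to C2. C2 carries a methyl group and O1, and O1 is joined to C5, the carbonyl carbon of the ester.

In both reactions O6-C5 forms and O1-C5 breaks, which carries the acyl group from one oxygen to the other. The chain rebonds in the same step: O6-C3 drops to a single bond, C2-O1 rises to a double bond, C3-C8 rises to a double bond and C8-C2 drops to a single bond.

Each product is an isomer of its reactant and again an enol ester: the acyl group, its ring still on C5, now sits on O6, at the carbon with the ethyl group, and C2 is the ketone carbon, with its methyl group.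

The numbers compared are electronic energies in the gas phase; gaps of 1.0 kcal/mol or less are left uncalled; no structure is optimised anew for either level: the geometries are those of B3LYP-D3(BJ)/def2-SVP; both members' barriers are counted from the reactant at its lowest located minimum.

The 2-fluorophenyl member's barrier stands at 13.0 kcal/mol and the 4-chlorophenyl member's at 15.6 kcal/mol at B3LYP/def2-SVP; the 2-fluorophenyl member's is the lower by 2.6 kcal/mol.

At B3LYP-D3(BJ)/def2-SVP the calculation gives 12.9 kcal/mol for the 2-fluorophenyl member and 15.4 kcal/mol for the 4-chlorophenyl member: the 2-fluorophenyl member has the lower barrier, by 2.5 kcal/mol.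

Set against B3LYP/def2-SVP, B3LYP-D3(BJ)/def2-SVP moves the 2-fluorophenyl member's barrier by -0.1 kcal/mol and the 4-chlorophenyl member's by -0.2 kcal/mol; with its sign, as the 4-chlorophenyl member's barrier less the 2-fluorophenyl member's, the gap reads +2.6 kcal/mol and then +2.5 kcal/mol: a move of 0.1 kcal/mol.

Among 311 counted pairs that 235 reactions of the class form, by size, the median move is 0.6 kcal/mol for a barrier and 0.2 kcal/mol for a gap, and eight gaps of ten move by 1.0 kcal/mol or less; of the 179 pairs whose gap is called at B3LYP/def2-SVP, the order at B3LYP-D3(BJ)/def2-SVP is the same in 159, the reverse in none and too close to call in 20; this pair is one of those counted.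

When a further pair of the class is taken up, carry the gap over from B3LYP/def2-SVP to B3LYP-D3(BJ)/def2-SVP unchanged and allow 1.0 kcal/mol, which covers eight cases of ten; the barriers themselves move at least twice as far: 0.6 kcal/mol in the median against 0.2 kcal/mol; the 1.0 kcal/mol comes from the spread of the gaps' moves and says nothing of the error of either level.

Worked on this pair: a move of 0.1 kcal/mol, within the allowance of 1.0 kcal/mol; the pair's order holds: the 2-fluorophenyl member has the lower barrier at B3LYP/def2-SVP and at B3LYP-D3(BJ)/def2-SVP.

How often such an estimate holds was counted on some computed cases of the class; for further cases it may hold less often.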